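`FC(F)[N+:2](=[CH2:8])[CH-:6][C:3]1=[C:7]([CH3:10])CCCC1>>FC(F)[N:2]([CH3:8])/[CH:6]=[C:3]1/CCCC[C:7]1=[CH2:10]`

`N#CC[N+:2](=[CH2:8])[CH-:6][C:3]1=[C:7]([CH3:10])CCCC1>>N#CC[N:2]([CH3:8])/[CH:6]=[C:3]1/CCCC[C:7]1=[CH2:10]`

Each of the two reactions drawn here, read from left to right, is a [1,6] shift of hydrogen from a methyl group, cis to the dipole on the far carbon of the vinyl group, to the methylene end of a vinyl azomethine ylide, giving an N-methyl-1-aminodiene.

Single change between the two: the group on N2, a difluoromethyl group in the difluoromethyl member and a cyanomethyl group in the cyanomethyl member. Every other atom is the same.

Each reactant is a neutral molecule with separated formal charges. N2 carries the plus and is double-bonded to the methylene carbon C8 and single-bonded to C6, which carries the minus. C6 is joined to C3, a carbon of a six-membered ring. C3 is double-bonded to the ring carbon C7, and C7 bears the methyl carbon C10.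

Bond changes, the same for both members: H10-C10 breaks and H10-C8 forms, in the same step. C10-C7 rises to a double bond, and so does C3-C6. C7-C3 drops to a single bond, and so does N2-C8.

Where the changed group sits: directly on N2, one end of N2-C8, and one bond away from C8, the carbon that receives H10. No bond of the group itself forms or breaks.

Products: C8 is now a methyl group on a neutral N2, which keeps its varied group. C10 is a methylene on ring carbon C7, and C6 is double-bonded to ring carbon C3. Both formal charges are gone.

The barriers are given in electronic energy, in the gas phase; the zero of both barriers is the reactant at its lowest located minimum; the energies at both levels rest on the geometries optimised at B3LYP-D3(BJ)/def2-SVP; gaps of 1.0 kcal/mol or less are left uncalled.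

For the difluoromethyl member the barrier at B3LYP-D3(BJ)/def2-SVP is 2.6 kcal/mol, for the cyanomethyl member it is 4.4 kcal/mol; between the two lies a gap of 1.8 kcal/mol, the difluoromethyl member being the lower.

At ωB97M-V/def2-TZVP, the difluoromethyl member has a barrier of 5.9 kcal/mol and the cyanomethyl member one of 7.7 kcal/mol: the two lie 1.8 kcal/mol apart, and the difluoromethyl member has the lower barrier.

With the change of level the difluoromethyl member's barrier moves by +3.3 kcal/mol and the cyanomethyl member's by +3.3 kcal/mol; the gap, the cyanomethyl member's barrier less the difluoromethyl member's, stays at +1.8 kcal/mol: unchanged to the tenth.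

Across 58 counted pairs of 63 reactions in this class, a single barrier moves by a median of 2.3 kcal/mol, the gap of a pair by a median of 0.3 kcal/mol, signs left aside; eight of ten gaps stay within 0.6 kcal/mol; the order that is called at B3LYP-D3(BJ)/def2-SVP, in 32 pairs, stands at ωB97M-V/def2-TZVP in 29, is turned round in none and is too close to call in 3; this pair is one of those counted.

As for a further pair of this class, the gap at B3LYP-D3(BJ)/def2-SVP carries over to ωB97M-V/def2-TZVP as it is, within 0.6 kcal/mol in eight cases of ten; a single barrier is another matter: its median move, 2.3 kcal/mol, is at least twice the gap's, 0.3 kcal/mol; these numbers are on the change of level alone, not on how true either level is.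

With 0.0 kcal/mol, the move of this pair's gap lies within the allowance of 0.6 kcal/mol; and the order stands: the lower barrier is the difluoromethyl member's at B3LYP-D3(BJ)/def2-SVP and at ωB97M-V/def2-TZVP.

How often such an estimate holds was counted on some computed cases of the class; for further cases it may hold less often.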